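The bonds to make in `CC(=O)[N-:4]/[N+:9](C)=[N:7]/C.CC(=O)O[CH:1]=[CH2:8]>>CC(=O)O[C@H:1]1[N:7](C)[N:9](C)[N:4](C(C)=O)[CH2:8]1` are N7-C1 and N4-C8. The step drawn here, read from left to right, is a 1,3-dipolar cycloaddition of an azimine to an alkene. The azimine `C/[N:7]=[N+:9](\C)[N-:4]C(C)=O` is an open chain of three nitrogens. N4 is the end that bears the acetyl group and the formal negative charge. N9 is the middle atom, with a methyl group and the formal positive charge, and N7 is the other end, with a methyl group and a double bond to N9. The alkene `[CH2:8]=[CH:1]OC(C)=O` is vinyl acetate: C1 is the carbon that bears the acetoxy oxygen and one hydrogen, and C8 is the methylene end. No bond is broken in the drawing: N7-N9 drops to a single bond, and C1-C8 drops to a single bond. The product `CC(=O)O[C@@H:1]1[CH2:8][N:4](C(C)=O)[N:9](C)[N:7]1C` has a new five-membered ring of three nitrogens and two carbons, with all three nitrogens neutral and C1 a stereocentre bearing the acetoxy group. B3LYP-D3(BJ)/def2-SVP, gas phase, for energies, geometries and harmonic frequencies alike; in this class two molecules meet at the saddle point, and both barriers count from the separated molecules. No vibration is ever at rest; what all of them keep at absolute zero is the zero-point energy, and its change enters the barrier. This step's barrier: 3.4 kcal/mol in electronic energy, 5.3 kcal/mol with zero-point energy; the correction is +1.9 kcal/mol. Four in five of 198 counted steps of the class show a correction from +1.2 kcal/mol to +2.0 kcal/mol, median +1.6 kcal/mol; this step's correction lies inside that range. An estimate for a further step of the class: its electronic barrier and 1.6 kcal/mol on top, give or take 0.4 kcal/mol; at least four counted steps in five bear that out. On this step the rule predicts 5.0 kcal/mol, the calculation finds 5.3 kcal/mol, 0.3 kcal/mol away, inside the margin.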